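We have two bonds to make in `C=C/[CH:3]=[N+:2](/C)[O-:6].CC[C:8](C)=[CH2:4]>>C=C[C@@H:3]1[N:2](C)[O:6][CH2:4][C@@:8]1(C)CC`: C3-C8 and O6-C4. Alongside them, C3-N2 drops to a single bond and C8-C4 drops to a single bond. Let us read the partners off the board. N2 carries the positive charge and a methyl group, O6 carries the negative charge, and C3 holds a vinyl group that stays out of the new ring. On the alkene, C8 bears a methyl and an ethyl group, and C4 is a methylene end. The product has a five-membered ring: C3, N2, O6, C4 and C8.

As drawn, from left to right, this step is a 1,3-dipolar cycloaddition of a nitrone to an alkene.

So we have one saddle point, and we ask how high it is. Which kind of energy do we quote, and where do we start the count?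

Unless something else is named, barriers are counted from the separated molecules and given in electronic energy, in the gas phase, at ωB97M-V/def2-TZVP//B3LYP-D3(BJ)/def2-SVP. On that convention, our saddle point stands at a barrier of 21.5 kcal/mol at ωB97M-V/def2-TZVP//B3LYP-D3(BJ)/def2-SVP in the gas phase, in electronic energy, above the separated molecules.

Now we walk through the kinds of energy. Zero-point energy is the vibrational energy that a molecule retains even at absolute zero. Adding this term, the calculation has a barrier of 22.9 kcal/mol at ωB97M-V/def2-TZVP//B3LYP-D3(BJ)/def2-SVP in the gas phase, in electronic energy with zero-point energy, above the separated molecules. We can also look at the shift directly: at B3LYP-D3(BJ)/def2-SVP in the gas phase, electronic energy with zero-point energy in place of electronic energy raises the barrier, counted from the separated molecules, by 1.4 kcal/mol.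

Enthalpy is next on our board, with a barrier of 22.2 kcal/mol at ωB97M-V/def2-TZVP//B3LYP-D3(BJ)/def2-SVP in the gas phase, in enthalpy, above the separated molecules. At B3LYP-D3(BJ)/def2-SVP in the gas phase, enthalpy in place of electronic energy moves the barrier, counted from the separated molecules, by 0.7 kcal/mol: the two values count as about the same.

Then comes free energy, and here we write down a barrier of 36.5 kcal/mol at ωB97M-V/def2-TZVP//B3LYP-D3(BJ)/def2-SVP in the gas phase, in free energy (harmonic, 1 atm), above the separated molecules. Treating the low modes separately, we arrive at a barrier of 36.8 kcal/mol at ωB97M-V/def2-TZVP//B3LYP-D3(BJ)/def2-SVP in the gas phase, in free energy (low modes after Grimme, 1 atm), above the separated molecules. Turning to the standard state, we note a barrier of 34.6 kcal/mol at ωB97M-V/def2-TZVP//B3LYP-D3(BJ)/def2-SVP in the gas phase, in free energy (harmonic, 1 M), above the separated molecules. Both choices at once give a barrier of 34.9 kcal/mol at ωB97M-V/def2-TZVP//B3LYP-D3(BJ)/def2-SVP in the gas phase, in free energy (low modes after Grimme, 1 M), above the separated molecules.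

What about the zero itself? Our two partners can start apart, or from the complex they form. Counted from the complex of the two partners the barrier in electronic energy at B3LYP-D3(BJ)/def2-SVP in the gas phase is 5.4 kcal/mol higher than counted from the separated molecules. Keep basis-set superposition in mind: with a double-zeta basis, partners that sit close use each other's basis functions, so the complex and the saddle point both come out a few kcal/mol too low relative to the separated molecules.

Let us now put the complex at the bottom of the count. From there we have a barrier of 25.2 kcal/mol at ωB97M-V/def2-TZVP//B3LYP-D3(BJ)/def2-SVP in the gas phase, in electronic energy, above the complex of the two partners. The same zero carries a barrier of 30.7 kcal/mol at ωB97M-V/def2-TZVP//B3LYP-D3(BJ)/def2-SVP in the gas phase, in free energy (harmonic, 1 atm), above the complex of the two partners.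

Where does the step lead? The geometry level has a reaction energy of -14.9 kcal/mol at B3LYP-D3(BJ)/def2-SVP in the gas phase, in electronic energy, between the minima at the two ends of the path. Our main level has a reaction energy of -23.1 kcal/mol at ωB97M-V/def2-TZVP//B3LYP-D3(BJ)/def2-SVP in the gas phase, in electronic energy, between the minima at the two ends of the path.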